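Notes to self on the fragmentation of `CN(C)C(=O)ON`. On seeing the structures, the forecaster thought of a methyl group that would have to hop across a small ring. Before going through that reasoning, here is what the drawing alone says. In the labelled reactant `C[N:7]([C:2](=O)[O:3]N)[CH3:9]`, N7 carries the methyl carbon C9 and is joined to the carbonyl carbon C2, and C2 carries O3. The products are `C[N:7]=[C:2]=O` and `[CH3:9][O:3]N`. To get there, C9-O3 forms, C9-N7 breaks and C2-O3 breaks. The reacting atoms N7, C2, O3 and C9 form a ring of four atoms at the transition state.

Now the forecast. The forecaster pictured the methyl carbon as roughly trigonal and bridging between nitrogen and oxygen on its way over. It reasoned that a migrating saturated carbon would have no lone pair and no pi system to stabilise such a bridge. The forecaster judged the dimethylamino nitrogen to be a poor leaving group from carbon, and it thought the tight four-membered geometry would add to the cost. The forecaster assumed some driving force from making the cumulated product, but it expected the barrier to stay well above that of ordinary heterolytic steps. For the geometry, the forecaster argued that the lone pair on N7 would already be pushing toward the cumulated structure, so that the breaking carbon-oxygen bond should be considerably stretched at the top. The new bond from methyl to oxygen was expected to be long, with the methyl roughly midway between its two partners. Since both bonds would sit at intermediate values, the forecaster concluded that the transition state would be central.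

On to the calculation, geometry before energy. The new bond to the methyl carbon comes as a C9-O3 distance of 1.97 Å at the transition state, against a C9-O3 distance of 1.41 Å at the product end of the path. For this distance, the blind forecast of 2.05 Å for C9-O3 at the transition state is 0.08 Å longer than the calculated value and counts as a hit. The carbamate carbon-oxygen bond starts from a C2-O3 distance of 1.37 Å at the reactant end of the path, and the optimised saddle point has a C2-O3 distance of 1.50 Å at the transition state. The forecast of 1.95 Å for C2-O3 is 0.45 Å longer than the calculated value. The third bond, from methyl to nitrogen, goes from a C9-N7 distance of 1.45 Å at the reactant end of the path to a C9-N7 distance of 2.20 Å at the transition state. The saddle point carries a single imaginary frequency of 601i cm-1, and of the stretching of the three forming and breaking bonds in the imaginary mode, C9-O3 makes up 53%.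

How far has each bond come? A convention to keep in mind: by bond order is meant the Wiberg bond order in the IAO basis, by charge the IAO charge, at B3LYP-D3(BJ)/def2-SVP. Bond by bond, C9-N7 stands at 62% of its change in bond order at the transition state, and C9-O3 stands at 40% of its change in bond order. For the carbamate bond, C2-O3 stands at 28% of its change in bond order. As a side check, the bond order of C2-O3 at the transition state, 0.72, is larger than that of C9-N7, 0.38. Averaged, the three forming and breaking bonds have made 43% of their change in bond order on average at the transition state. On where the saddle point sits, the blind forecast that the transition state would be central holds: the saddle point is central.

Finally the energy. Convention for my later self: energies are given in electronic energy at ωB97M-V/def2-TZVP//B3LYP-D3(BJ)/def2-SVP in the gas phase, unless something else is named, and a barrier is counted from the minimum at the reactant end of the path. The two fragments lie at a reaction energy in electronic energy between the minima at the two ends of the path at ωB97M-V/def2-TZVP//B3LYP-D3(BJ)/def2-SVP in the gas phase that comes to 23.0 kcal/mol. The climb to the four-atom ring comes out as a barrier of 90.1 kcal/mol in electronic energy above the minimum at the reactant end of the path at ωB97M-V/def2-TZVP//B3LYP-D3(BJ)/def2-SVP in the gas phase. Set against that, the blind forecast of 62.0 kcal/mol for the barrier in electronic energy above the minimum at the reactant end of the path at ωB97M-V/def2-TZVP//B3LYP-D3(BJ)/def2-SVP in the gas phase lies 28.1 kcal/mol under the calculated value.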